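The question is how high the barrier of `C=C[N:6]=[N+:5]=[N-:8].COc1cccc([C:3]#[CH:7])c1>>C=C[n:6]1[n:5][n:8][c:3](-c2cccc(OC)c2)[cH:7]1` stands, how long the new bonds N6-C7 and N8-C3 are at the transition state, and where on the path that transition state lies.

The forecaster reasoned that both reacting carbons came out of a triple bond and that N6 and N8 started in a linear array. The step would therefore have to bend that array and the substituents of the alkyne out of line, and the forecaster argued that the gain from the finished ring would come only behind the transition state. The forecaster judged the methoxyphenyl group on C3 a weak donor and the vinyl group on N6 a modest conjugator. Neither group should polarize the two molecules strongly, and it reasoned that no large lowering of the barrier would arise. The forecaster guessed a single figure for the barrier from these points. For the geometry, the forecaster expected both forming bonds to be still stretched at the transition state. It reasoned that the substituted N6 would be less reactive than the terminal N8; N8-C3 should therefore be shorter than N6-C7. The forecaster concluded that the transition state would be central, since both distances should remain far from their product values and the ring would not yet be finished.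

The step drawn here, read from left to right, is a 1,3-dipolar cycloaddition of an azide to an alkyne. Partner A is `C=C[N:6]=[N+:5]=[N-:8]`, which bears N5, N6 and N8, and partner B is `[CH:7]#[C:3]c1cccc(OC)c1`, which bears C3 and C7. Two bonds form, N6-C7 and N8-C3. The drawn product carries a ring of five atoms. In it the vinyl group stands on N6 and the methoxyphenyl ring on C3, with C7 as the carbon that bears hydrogen.

The energies rest on one convention: the setting, unless another is named: electronic energy with zero-point energy, ωB97M-V/def2-TZVP//B3LYP-D3(BJ)/def2-SVP, the gas phase, with a barrier measured from the separated molecules. How high is the climb? A first figure is a 15.2 kcal/mol barrier at B3LYP-D3(BJ)/def2-SVP in the gas phase, in electronic energy, above the separated molecules. The figure that the question asks for is a 22.0 kcal/mol barrier at ωB97M-V/def2-TZVP//B3LYP-D3(BJ)/def2-SVP in the gas phase, in electronic energy with zero-point energy, above the separated molecules. The blind forecast of 22.0 kcal/mol for the barrier in electronic energy with zero-point energy above the separated molecules at ωB97M-V/def2-TZVP//B3LYP-D3(BJ)/def2-SVP in the gas phase is exactly the calculated value and counts as a hit.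

Where the cost of the climb lies is the next matter. Deforming the two molecules has its price: the electronic distortion energy of partner B at B3LYP-D3(BJ)/def2-SVP in the gas phase, 9.2 kcal/mol, is smaller than that of partner A, 17.8 kcal/mol. The opposite entry in the account is an electronic interaction energy of -11.9 kcal/mol between the two distorted partners at the transition state at B3LYP-D3(BJ)/def2-SVP in the gas phase. The frontier orbitals of the separate molecules offer two pairings, and the gap from the HOMO of partner B to the LUMO of partner A at B3LYP-D3(BJ)/def2-SVP, 5.1 eV, is smaller than the gap from the HOMO of partner A to the LUMO of partner B at B3LYP-D3(BJ)/def2-SVP, 5.6 eV. The end of the step lies at a -68.8 kcal/mol reaction energy at ωB97M-V/def2-TZVP//B3LYP-D3(BJ)/def2-SVP in the gas phase, in electronic energy with zero-point energy, between the separate, relaxed molecules of the two sides.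

The geometry of the saddle point comes now. For the bond from the vinyl-bearing nitrogen to the carbon that bears hydrogen, the optimised structure has an N6-C7 distance of 2.18 Å at the transition state. The forecast of 2.25 Å for N6-C7 is 0.07 Å longer than the calculated value and counts as a hit. The bond from the terminal nitrogen to the aryl-bearing carbon shows an N8-C3 distance of 2.23 Å. The forecast of 2.18 Å for N8-C3 is 0.05 Å shorter than the calculated value and counts as a hit. Set side by side, N6-C7 at the transition state, 2.18 Å, is shorter than N8-C3, 2.23 Å. The path finishes with an N6-C7 distance of 1.36 Å at the product end of the path and an N8-C3 distance of 1.37 Å.

How far along the path does the saddle point stand? For that question, bond orders are Wiberg bond orders in the IAO basis and charges are IAO charges, at B3LYP-D3(BJ)/def2-SVP. The two new bonds compare directly: the bond order of N6-C7 at the transition state, 0.28, and that of N8-C3, 0.28, are about the same. The bonds already present among the reacting atoms show a bond order of 1.42 for N6-N5 at the transition state, a bond order of 2.13 for N5-N8 and a bond order of 2.49 for C7-C3. In terms of progress, N6-C7 has made 22% of its change in bond order, and N8-C3 has made 21% of its change in bond order. The two forming bonds have made 22% of their change in bond order on average. The balance between the two comes as a synchronicity of 0.98 at the transition state. The path runs in one stage. The blind forecast that the transition state would be central does not hold: the saddle point is early.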